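`C[CH:1]([O:8]N)[C:5](C)(C)[OH:3]`

Notes to self on this step. Four bonds change: C5-O8 forms and C1-O3 forms, while C5-O3 breaks and C1-O8 breaks. The whole thing is `C[CH:1]([O:8]N)[C:5](C)(C)[OH:3]>>C[CH:1]([OH:3])[C:5](C)(C)[O:8]N`.

Reading the reactant `C[CH:1]([O:8]N)[C:5](C)(C)[OH:3]`: C1 and C5 are neighbouring carbons, bonded to each other on both sides of the arrow. C1 carries one hydrogen, one methyl group and the oxygen O8, which itself bears an amino group. C5 carries two methyl groups and the hydroxyl oxygen O3. In the product `C[CH:1]([OH:3])[C:5](C)(C)[O:8]N` the two oxygens have swapped carbons: O3 sits on C1 and O8 sits on C5. Nothing else in the skeleton is redrawn; O3 keeps its hydrogen and O8 keeps its nitrogen. The reacting atoms C1, C5, O3 and O8 make a ring of four atoms at the transition state.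

Questions to carry forward. How long are the four carbon-oxygen contacts at the saddle point? Do the breaking bonds or the forming bonds carry the greater share of change there? Does the secondary carbon C1 differ from the tertiary carbon C5 in what it holds on to? How much charge sits on the four ring atoms?

Geometry at the saddle point: the calculation gives 2.16 Å for C5-O8 and 1.96 Å for C1-O3 and 2.01 Å for C5-O3 and 2.09 Å for C1-O8 at the transition state. For the two new contacts, C1-O3 at the transition state, 1.96 Å, is shorter than C5-O8, 2.16 Å. For the two old ones, C5-O3 at the transition state, 2.01 Å, is shorter than C1-O8, 2.09 Å.

For how far each bond has come I need a definition: the bond orders are of Wiberg's kind, in the IAO basis and the charges are IAO charges, at B3LYP-D3(BJ)/def2-SVP on the data set's geometries. On the breaking side the calculation gives this share: C5-O3 stands at 66% of its change in bond order at the transition state, and C1-O8 stands at 71% of its change in bond order. On the forming side, C5-O8 stands at 24% of its change in bond order, and C1-O3 stands at 39% of its change in bond order. Comparing breaking with forming at carbon C5: at the transition state, C5-O3 is further along than C5-O8. The same comparison at carbon C1: C1-O8 is further along than C1-O3 at the transition state. Averaged over the ring, the four forming and breaking bonds have made 50% of their change in bond order on average at the transition state, and the calculation's verdict is that the saddle point is central.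

Charges, for the question about the ring atoms: the calculation finds C5 with a charge of 0.28 e at the transition state and C1 with a charge of 0.13 e. The oxygens come out as O3 with a charge of -0.67 e and O8 with a charge of -0.51 e.

Now the energies. Convention for these notes: unless something else is named, an energy here is an electronic energy at B3LYP-D3/TZVP in the gas phase, and a barrier is counted from the reactant as the data set optimised it on its own. The RGD1 data set reports no path followed from this saddle point at a DFT level; it assigned the saddle point to this reaction with a trained classifier; the energies, at B3LYP-D3/TZVP, are the set's own, and the bond orders and charges are ours, at B3LYP-D3(BJ)/def2-SVP on the set's geometries. How high is the climb for swapping two oxygens across one carbon-carbon bond? The calculation gives a barrier of 67.8 kcal/mol in electronic energy at B3LYP-D3/TZVP in the gas phase (above the reactant as the data set optimised it on its own). How do the two isomers compare? The calculation gives a reaction energy in electronic energy at B3LYP-D3/TZVP in the gas phase (between the molecules of the two sides, each as the data set optimised it on its own) that comes to -0.2 kcal/mol. For the way back, the calculation gives a reverse barrier of 68.0 kcal/mol in electronic energy at B3LYP-D3/TZVP in the gas phase (above the product as the data set optimised it on its own).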